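In `CC(=O)[N-:7]/[N+:8](C)=[N:1]/C.CC(=O)O[CH:2]=[CH2:5]>>CC(=O)O[C@H:2]1[N:1](C)[N:8](C)[N:7](C(C)=O)[CH2:5]1`, the bonds to be made are N1-C2 and N7-C5, and the double bonds to be given up are N1-N8 and C2-C5. As drawn, from left to right, this step is a 1,3-dipolar cycloaddition of an azimine to an alkene. The nitrogen partner, `C/[N:1]=[N+:8](\C)[N-:7]C(C)=O`, is an open chain of three nitrogen atoms with N8 at its centre. N8 carries a methyl group and the formal positive charge, and a double bond joins it to N1, which carries a methyl group of its own. N7, at the other end of the chain, carries the formal negative charge and an acetyl group, so the molecule as a whole is neutral. The alkene partner, `[CH2:5]=[CH:2]OC(C)=O`, is vinyl acetate. Its C2 bears one hydrogen and the single-bonded oxygen of the acetate group, and its C5 is an unsubstituted methylene end. The two ends of the nitrogen chain are the atoms that bond to carbon, and the pairing as drawn is specific: N1, the methyl-bearing end, goes to C2, the oxygen-bearing carbon, and N7, the acetyl-bearing end, goes to the methylene carbon C5. The central N8 gains no new partner. N1-N8 drops to a single bond, and C2-C5 drops to a single bond. The transition state of this step has the endo shape. What is new in the product is a saturated five-membered ring of three nitrogen atoms and two carbon atoms, with no formal charges left. N1 now bears C2, N7 now bears C5, and C2, still carrying its acetate oxygen and hydrogen, is a stereocentre drawn in one configuration. Electronic energies in the gas phase, barriers from the separated molecules; both levels on geometries from B3LYP-D3(BJ)/def2-SVP. This step's barrier is 17.4 kcal/mol at B3LYP/def2-SVP and 7.0 kcal/mol at B3LYP-D3(BJ)/def2-SVP: it moves by -10.4 kcal/mol. Over 162 steps of the class, computed alike, that change has a median of -10.3 kcal/mol; its middle eight tenths run from -11.6 kcal/mol to -8.5 kcal/mol: this step lies inside that span. What to allow for on a next step of this class computed alike: 1.8 kcal/mol around the barrier at B3LYP/def2-SVP with the class's median added, as in eight of ten or more of these steps. This step's own sum, 7.1 kcal/mol, misses its barrier at B3LYP-D3(BJ)/def2-SVP by 0.1 kcal/mol: within the allowance; taken as it is, the barrier at B3LYP/def2-SVP misses that at B3LYP-D3(BJ)/def2-SVP by 10.4 kcal/mol; this step is one of the 162 steps counted. This step's barrier is better taken from ωB97M-V/def2-TZVP, which on the same geometries gives 16.7 kcal/mol.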